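What did the forecaster have in hand? The drawn reactant `CC(C)[C@@H:4]([O:2][CH:1]=[CH2:5])[CH:6]=[CH2:7]`, the drawn product `CC(C)/[CH:4]=[CH:6]\[CH2:7][CH2:5][CH:1]=[O:2]`, the list of bonds that change, and the statement that the six reacting atoms pass through a boat. What it lacked was every number: no length, no bond order, no energy.

The drawings alone say this much. O2 links the vinyl group made of C1 and C5 to the carbon C4, which bears an isopropyl group and the second vinyl group made of C6 and C7. C5-C7 forms. O2-C4 breaks. In the product C1 and O2 make up an aldehyde, C4 and C6 share a double bond, and C1-C5 and C6-C7 have dropped to single bonds.

How high should the climb be? The forecaster reasoned that a boat would cost something over a chair, so that the barrier should sit above what it thought usual for such an ether. It reasoned further that the alkyl-bearing C4 would let ionic character build in the breaking carbon-oxygen bond, which should take a part of that cost away again. How long should the two bonds be at the top? The forecaster expected the ether bond to loosen while the new carbon-carbon bond should still be long. Where on the path should the top lie? The forecaster thought that a carbonyl group in place of an enol ether would release energy in moderation, so that the transition state should be central.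

Now the geometry, one bond at a time. What has to be known about the breaking bond is where it starts and where it stands at the top: the optimised path has O2-C4 at 1.44 Å at the reactant end of the path, and the saddle point shows O2-C4 at 2.02 Å at the transition state. On this length, the forecast of 1.98 Å for O2-C4 is 0.04 Å shorter than the calculated value and counts as a hit. The same question goes to the forming bond, read from its other end: the product carries C5-C7 at 1.55 Å at the product end of the path, whereas the saddle point shows C5-C7 at 2.45 Å at the transition state. The forecast of 2.25 Å for C5-C7 is 0.20 Å shorter than the calculated value.

Is this stationary point a true saddle, and which motion carries the molecule over it? The frequency analysis yields a single imaginary frequency of 377i cm-1, and of the stretching of the two forming and breaking bonds in the imaginary mode, C5-C7 makes up 52%.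

A length says nothing yet about how much bonding is left. A word on terms: by bond order is meant the Wiberg bond order in the IAO basis, by charge the IAO charge, at B3LYP-D3(BJ)/def2-SVP. In the calculation, O2-C4 stands at 62% of its change in bond order at the transition state, while C5-C7 stands at 28% of its change in bond order. As for the sequence, along the path C5-C7 lags behind O2-C4, and along the path the bonds change in one stage. Across both bonds, on average the two forming and breaking bonds stand at 45% of their change in bond order at the transition state. As to the place of the top on the path, the blind forecast that the transition state would be central holds: this is a central transition state.

What remains is the energy, and an energy needs its convention: what follows is electronic energy at M06-2X/def2-TZVP on geometries from B3LYP-D3(BJ)/def2-SVP in the gas phase wherever nothing else is named, with each barrier counted from the reactant at its lowest located minimum. What does the rearrangement return? The two ends of the reaction are separated by a -14.4 kcal/mol reaction energy in electronic energy between the separate, relaxed molecules of the two sides at M06-2X/def2-TZVP//B3LYP-D3(BJ)/def2-SVP in the gas phase. And how high is the boat? The computed climb is a 38.5 kcal/mol barrier in electronic energy above the reactant at its lowest located minimum at M06-2X/def2-TZVP//B3LYP-D3(BJ)/def2-SVP in the gas phase. For that height, the blind forecast of 32.0 kcal/mol for the barrier in electronic energy above the reactant at its lowest located minimum at M06-2X/def2-TZVP//B3LYP-D3(BJ)/def2-SVP in the gas phase lies 6.5 kcal/mol under the calculated value.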